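You have one bond to break in `N#C[C@@H:1]1[C:8](=O)[CH:4]=[C:3]1c1ccncc1>>N#C/[CH:1]=[C:3](/c1ccncc1)[CH:4]=[C:8]=O`, and that bond is C8-C1. What has to be made? The drawing shows no new bond between atoms that started apart, only changes of order among atoms already joined.

The step drawn here, read from left to right, is an electrocyclic ring opening of a cyclobutenone to a vinylketene.

Start with the reactant. It has a four-membered ring of C1, C8, C4 and C3, with a carbonyl group at C8 and a double bond between C4 and C3. C1 is the drawn stereocentre and bears a hydrogen and the cyano group. C3 bears a pyridine ring, and C4 bears one hydrogen.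

What happens at these atoms? C8-C1 breaks and the ring opens. C3-C1 rises to a double bond. C4-C3 drops to a single bond. C8-C4 rises to a double bond.

And what is new in the product? C8 is now a ketene carbon, double-bonded to C4 and to its oxygen, and C1 is now an alkene carbon that keeps its hydrogen and cyano group.

The geometries come from B3LYP-D3(BJ)/def2-SVP; the barriers, electronic energies in the gas phase, count from the minimum at the reactant end of the path. At B3LYP-D3(BJ)/def2-SVP this step's barrier is 21.3 kcal/mol, at B3LYP-D3(BJ)/def2-TZVP 19.5 kcal/mol: a move by -1.8 kcal/mol. In its class 127 steps are computed alike, median move -1.4 kcal/mol; the middle eight tenths reach from -1.9 kcal/mol to -1.1 kcal/mol: this step lies inside that span. The barrier at B3LYP-D3(BJ)/def2-TZVP of a next step computed alike is estimated by its barrier at B3LYP-D3(BJ)/def2-SVP with the class's median added, give or take 0.5 kcal/mol: among the steps counted the allowance covered eight of ten or more. With nothing added this step's barriers at B3LYP-D3(BJ)/def2-SVP and at B3LYP-D3(BJ)/def2-TZVP lie 1.8 kcal/mol apart; the sum with the median, 19.9 kcal/mol, is 0.4 kcal/mol off, within the allowance. This step is itself among the 127 steps counted.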